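On the board we have `C[N-:1][N+:3]#[C:2]c1ccccc1`, with a methyl group on N1 and a phenyl ring on C2, and `CS[C:5]#[C:8]C`, with a methyl group on C8 and a methylthio group on C5. The whole change we write as `C[N-:1][N+:3]#[C:2]c1ccccc1.CS[C:5]#[C:8]C>>CS[c:5]1[c:2](-c2ccccc2)[n:3][n:1](C)[c:8]1C`. C2-C5 forms and N1-C8 forms, so a ring of five atoms closes, with N3 between C2 and N1. Now we make one change. We take the methylthio group off C5 and put a trifluoromethyl group there, which gives `C[C:8]#[C:5]C(F)(F)F`. Everything else stays as drawn. The group we changed sits directly on an atom that gains a bond.

What should that do to the barrier? The forecaster reasoned that the governing interaction would run from a high occupied orbital of the molecule with N1 and C2 into the empty orbital of the triple-bond partner. It expected the trifluoromethyl group to pull that empty orbital down, which would strengthen the interaction and lower the barrier. The forecaster thought the methylthio group would do the opposite in the main, donating a lone pair into the triple bond and leaving the empty orbital comparatively high. It judged that the size of the two groups could not reverse this electronic ordering. It concluded that the trifluoromethyl member would have the lower barrier, and it guessed how wide the gap would be.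

Energies are given in electronic energy at ωB97M-V/def2-TZVP//B3LYP-D3(BJ)/def2-SVP in the gas phase, unless something else is named, and a barrier is counted from the complex of the two partners. On the ordering of the two members, the blind forecast that the trifluoromethyl member would have the lower barrier holds: the barrier in electronic energy above the complex of the two partners at ωB97M-V/def2-TZVP//B3LYP-D3(BJ)/def2-SVP in the gas phase for the methylthio member, 12.4 kcal/mol, is higher than that for the trifluoromethyl member, 8.8 kcal/mol. The blind forecast of 4.0 kcal/mol for the gap by which the trifluoromethyl member would lie below the other, both barriers taken in electronic energy above the complex of the two partners at ωB97M-V/def2-TZVP//B3LYP-D3(BJ)/def2-SVP in the gas phase, came out 0.4 kcal/mol too large, which counts as a hit. Put as the effect of the group on C5, the barrier in electronic energy above the complex of the two partners at ωB97M-V/def2-TZVP//B3LYP-D3(BJ)/def2-SVP in the gas phase of the methylthio member lies 3.6 kcal/mol above that of the trifluoromethyl member.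

We turn now to the two transition states and take them one feature at a time. The bond orders are of Wiberg's kind, in the IAO basis and the charges are IAO charges, at B3LYP-D3(BJ)/def2-SVP. The transition state is early in both members. We ask about the two new bonds, C2-C5, which reaches the atom with the changed group, and N1-C8. At the transition state of the methylthio member, N1-C8 and C2-C5 are about equally far along, and at the transition state of the trifluoromethyl member, N1-C8 and C2-C5 are about equally far along. The two members are about the same in the mean share of their change in bond order that the two forming bonds have made, the charge on N1 and the synchronicity, all at the transition state. Where the path ends, with the ring closed, the reaction energy in electronic energy between the minima at the two ends of the path at ωB97M-V/def2-TZVP//B3LYP-D3(BJ)/def2-SVP in the gas phase for the methylthio member, -108.7 kcal/mol, is higher than that for the trifluoromethyl member, -111.6 kcal/mol.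

Back at the transition state, we take the reacting carbons in turn, beginning with C5, which carries the changed group. On that atom, the charge on C5 at the transition state of the trifluoromethyl member, -0.17 e, is more positive than that at the transition state of the methylthio member, -0.27 e. The atom it bonds to, C2, carries 0.04 e on C2 at the transition state of the methylthio member, against 0.02 e on C2 at the transition state of the trifluoromethyl member. C8 carries the same methyl group in both members. The charge on C8 at the transition state of the methylthio member, -0.05 e, is more negative than that at the transition state of the trifluoromethyl member, 0.03 e. And how does the charge on C8 go with the barrier in this pair?

In this pair the lower barrier in electronic energy above the complex of the two partners at ωB97M-V/def2-TZVP//B3LYP-D3(BJ)/def2-SVP in the gas phase goes with the more positive charge on C8 at the transition state.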